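Student: Which bonds have to be made and broken in `CC(O)[CH:5]([OH:8])[N:6](C)[C:9](C)=[O:7]>>CC(O)[C:5](=[O:8])[N:6](C)[CH:9](C)[OH:7]`, and how far does the barrier of such a step depend on the kind of calculation?

Tutor: Bonds C9-H5 and O7-H8 have to be made, and bonds C5-H5 and O8-H8 have to be broken. This step is classed by the bonds that change in it: a carbon-hydrogen bond forms, a hydrogen-oxygen bond forms, a carbon-hydrogen bond breaks, a hydrogen-oxygen bond breaks, a carbon-oxygen single bond becomes a double bond and a carbon-oxygen double bond becomes a single bond; the other members are steps that start from one molecule, taken from two public data sets and computed anew, that share this pattern. Of a structure only the changing bonds, and which of them have an atom in common, decide on membership; 10 non-hydrogen atoms is the largest member's size.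

Let us read the reactant from its nitrogen. It is a single open-chain amide, and N6 is bonded to three carbons: a methyl carbon, the carbonyl carbon C9 and the carbon C5. The two reacting carbons are linked through N6. C9 carries a methyl group and its double bond to O7. C5 bears H5, the hydroxyl oxygen O8 with its hydrogen H8, and a further carbon that has a hydroxyl group and a methyl group of its own.

Both hydrogens that change partners sit on the C5 side of the nitrogen, and both new partners sit on the C9 side: C5-H5 breaks and C9-H5 forms, while O8-H8 breaks and O7-H8 forms. C5-O8 rises to a double bond, and C9-O7 drops to a single bond.

The product is again an amide, with its carbonyl group now at C5. C9 now bears the former H5 and the new hydroxyl group, O7 with the former H8, beside its methyl group and N6.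

The geometries come from B3LYP-D3(BJ)/def2-SVP; the barriers, electronic energies in the gas phase, count from the minimum at the reactant end of the path. At M06-2X/def2-TZVP this step's barrier is 64.2 kcal/mol, at ωB97M-V/def2-TZVP 62.8 kcal/mol: a move by -1.4 kcal/mol. Eight of ten of the 80 steps of its class computed alike show a move between -1.5 kcal/mol and -0.3 kcal/mol, with a median of -0.9 kcal/mol: this step lies inside that span. What carries over to a next step computed alike is the barrier at M06-2X/def2-TZVP plus the class's median, with an allowance of 0.6 kcal/mol, as an estimate of the barrier at ωB97M-V/def2-TZVP: in the class itself that held for eight of ten or more of the steps. Taken as it is, this step's barrier at M06-2X/def2-TZVP misses the one at ωB97M-V/def2-TZVP by 1.4 kcal/mol; the class's median added gives a sum of 63.3 kcal/mol, 0.5 kcal/mol away: within the allowance. This step is one of the 80 steps counted.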